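The drawn structure is `CCCCN1C(=O)/C(=C/[NH:7][N:4]2[CH2:1][CH2:3][O:6][CH2:2][CH2:5]2)C(=O)c2cccc(C)c21`. Starting from the butyl chain at the far end, the path enters the lactam nitrogen of a ring fused to a benzene ring, whose methyl group sits next to the aromatic carbon bearing that nitrogen. Within the lactam ring, carbonyl groups flank the carbon that carries the exocyclic double bond. That bond leads to a methine carbon, which is bonded to N7, and N7 is bonded to N4 of a morpholine ring. The ring runs N4-C1-C3-O6-C2-C5 and closes back on N4, and these atoms are the moving part. The step is a morpholine ring passing out of its chair. The chair is the one in which N7 on N4 is axial. Both energies and geometries are those of OrbMol v2, which is a neural network potential.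

The forecaster treated the ring, with its ether oxygen O6 and pyramidal nitrogen N4, as a somewhat softer cyclohexane, reasoning that shorter carbon-oxygen and carbon-nitrogen bonds were offset by fewer hydrogens and cheaper eclipsing. Leaving the chair, it reasoned, forced the torsions around C1-C3 and C2-C5 through near-eclipsed arrangements in a half-chair-like region. It judged the start not to be the best chair, since N7 sat axial on N4, suffering contacts with axial hydrogens across the ring and lone-pair interactions with N4. That strain, partly released on twisting, was taken to trim both the barrier and the end energy. The enaminone and lactam part, held flat by an internal hydrogen bond from the hydrogen on N7 to the nearby carbonyl, seemed too remote to do more than ride along, with some rotation about the N4-N7 bond. A slight flattening at N4 was counted as a further small help to the passage. The forecast therefore put the barrier a little below that of an unsubstituted ring of this type, with the twist-boat clearly above the axial chair.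

The two minima are a chair and a twist-boat. The total pucker of the ring goes from 0.52 Å in the chair to 0.51 Å in the transition structure and to 0.72 Å in the twist-boat. At the transition state the sum of the three bond angles at N4 comes to 337°; it is about 345° in the chair and about 340° in the twist-boat. N4 is thus more pyramidal at the transition state than in the chair, so the forecaster's guess of a slight flattening during the passage did not hold. Numbers mean gas-phase electronic energy, counted from the first minimum, unless noted. The path crosses a saddle point 8.1 kcal/mol above the start in electronic energy. A single initial conformer underlies the barrier. The step carries a free energy barrier of 8.2 kcal/mol at 298 K (Grimme's treatment of low modes). On the barrier in electronic energy the forecaster named 9.0 kcal/mol, which is 0.9 kcal/mol too high. Counted from the start, the final form is 2.9 kcal/mol higher in electronic energy. In free energy at 298 K, the end minus the start is 3.0 kcal/mol. The forecast of 4.5 kcal/mol for the end minus the start in electronic energy was 1.6 kcal/mol too high. The twist-boat faces a barrier of 5.2 kcal/mol in electronic energy for the way back. The potential aims to copy ωB97M-V/def2-TZVPD. Whether this chair is the lower of the two was not computed. The step ends before the other chair, which was not computed.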